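At the reactant end of the path stand two molecules, the diazo compound `CC=[N+]=[N-]` and the alkene `C=C(C)NC(C)=O`. With labels on the reacting atoms, the reaction as drawn is `C[CH:5]=[N+:4]=[N-:8].CC(=O)N[C:6](C)=[CH2:9]>>CC(=O)N[C@@:6]1(C)[N:8]=[N:4][C@@H:5](C)[CH2:9]1`.

The step drawn here, read from left to right, is a 1,3-dipolar cycloaddition of a diazo compound to an alkene.

In the diazo compound, C5 carries a methyl group and a hydrogen and is joined by a double bond to N4, which bears the formal positive charge. N8 stands at the end of the chain and bears the formal negative charge. In the alkene, C6 carries a methyl group and the nitrogen of an acetamide group, and its double bond runs to C9, a methylene end.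

Across the arrow, the drawing asks for two new bonds: C5-C9 forms at one end of the diazo chain, and N8-C6 forms at the other. C5-N4 drops to a single bond, and so does C9-C6. The product `CC(=O)N[C@:6]1(C)[CH2:9][C@H:5](C)[N:4]=[N:8]1` holds a five-membered ring, in which the chain of C5, N4 and N8 is closed through C6 and C9. N4 and N8 are joined by a double bond in that ring, C9 is its methylene, C6 carries the methyl group and the acetamide nitrogen, and C5 carries its methyl group and hydrogen.

From here on the path carries numbers. The setting, unless another is named: electronic energy, B3LYP-D3(BJ)/def2-SVP, the gas phase, with a barrier measured from the complex of the two partners. The bond orders are of Wiberg's kind, in the IAO basis.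

The atoms to look at are C5 and C9 at one end of the chain, N8 and C6 at the other. How far apart do they stand near the start of the stretch? In the calculation, once 3% of the stretch of the path in which the bonds change lies behind, the electronic energy at B3LYP-D3(BJ)/def2-SVP in the gas phase has come to 9.6 kcal/mol above the complex of the two partners; C5-C9 measures 2.61 Å (bond order 0.06), N8-C6 measures 2.65 Å (0.05).

Where does the transition state lie? The calculation finds that the transition state lies at 34% of the stretch of the path in which the bonds change. What do C5-C9 and N8-C6 measure at that point? Once 34% of the stretch of the path in which the bonds change lies behind, the electronic energy at B3LYP-D3(BJ)/def2-SVP in the gas phase has come to 18.3 kcal/mol above the complex of the two partners; C5-C9 measures 2.21 Å (bond order 0.36), N8-C6 measures 2.37 Å (0.24).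

How high is the barrier? The climb comes out as an 18.3 kcal/mol barrier at B3LYP-D3(BJ)/def2-SVP in the gas phase, in electronic energy, above the complex of the two partners. Beside it stands a 20.2 kcal/mol barrier at ωB97M-V/def2-TZVP//B3LYP-D3(BJ)/def2-SVP in the gas phase, in electronic energy, above the complex of the two partners.

How far have the bond changes come at the transition state? Judged by how far the bond changes have come at the transition state, 31% on average (under 40% early, over 60% late), the transition state is early; the per cent of the stretch says where it lies on the way, which is another measure.

And what do C5-C9 and N8-C6 measure at the close of the stretch? Along the computed path, once 97% of the stretch of the path in which the bonds change lies behind, the electronic energy at B3LYP-D3(BJ)/def2-SVP in the gas phase has come to 20.0 kcal/mol below the complex of the two partners; C5-C9 measures 1.56 Å (bond order 0.97), N8-C6 measures 1.69 Å (0.82).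

From the point at 97% of that stretch the energy has 6.6 kcal/mol yet to fall to the minimum at the product end of the path. The step has a -26.6 kcal/mol reaction energy at B3LYP-D3(BJ)/def2-SVP in the gas phase, in electronic energy, between the minima at the two ends of the path. On the same geometries the more reliable ωB97M-V/def2-TZVP gives this step a reaction energy of -36.6 kcal/mol.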